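Let us start with what the two paths share. On the board we have the same two molecules for both: the azide `CS(=O)(=O)[N:9]=[N+:7]=[N-:1]` and the alkene `N#CCOC(=O)[CH:4]=[CH2:2]`. Read the azide as a chain of three nitrogens: N9 carries the sulfonyl group, N7 stands in the middle, and N1 is the bare terminal atom. In the alkene, C4 carries the ester group with its cyano group, and C2 is the methylene end. Whichever way the two meet, the outer nitrogens N9 and N1 each take one of the two alkene carbons, N7 gets no new partner, and a ring of five atoms comes out. In both products N9-N7 drops to a single bond, and C2-C4 drops to a single bond.

Now the fork. The two carbons can pair with the two outer nitrogens in two ways. One way is `CS(=O)(=O)[N:9]=[N+:7]=[N-:1].N#CCOC(=O)[CH:4]=[CH2:2]>>CS(=O)(=O)[N:9]1[N:7]=[N:1][C@H:4](C(=O)OCC#N)[CH2:2]1`: N9-C2 forms and N1-C4 forms, giving `CS(=O)(=O)N1C[C@@H](C(=O)OCC#N)N=N1`. We call this the substituted carbon at terminal nitrogen path. The other way is `CS(=O)(=O)[N:9]=[N+:7]=[N-:1].N#CCOC(=O)[CH:4]=[CH2:2]>>CS(=O)(=O)[N:9]1[N:7]=[N:1][CH2:2][C@@H:4]1C(=O)OCC#N`: N9-C4 forms and N1-C2 forms, giving `CS(=O)(=O)[N:9]1[N:7]=[N:1][CH2:2][C@@H:4]1C(=O)OCC#N`. We call this the substituted carbon at substituted nitrogen path. Read around the rings: with N9-C4 in place, the sulfonyl group and the ester group stand on neighbouring ring atoms; with N9-C2 in place, C2 lies between them.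

That leaves two questions on the board. How high does each transition state stand above the separated molecules, and what is the gap between them? And what differs between the two saddle points, atom by atom?

Follow each path up to its saddle point. In both, the calculation has the reacting atoms in a ring of five atoms, with the carbonyl group on C4 s-cis: its oxygen is on the same side of its bond to C4 as the double bond C2-C4. A word on terms before we ask how far the bonds have come: by bond order is meant the Wiberg bond order in the IAO basis, by charge the IAO charge, at B3LYP-D3(BJ)/def2-SVP. Where along their paths do these two saddle points stand? The transition state is early in both paths.

Now the heights. Unless something else is named, an energy here is an electronic energy at ωB97M-V/def2-TZVP on geometries from B3LYP-D3(BJ)/def2-SVP in the gas phase and a barrier is counted from the separated molecules. Setting the two paths side by side, going from the substituted carbon at substituted nitrogen path to the substituted carbon at terminal nitrogen path lowers the barrier in electronic energy above the separated molecules at ωB97M-V/def2-TZVP//B3LYP-D3(BJ)/def2-SVP in the gas phase by 1.9 kcal/mol, from 17.0 kcal/mol to 15.1 kcal/mol. With those two barriers on the board, the substituted carbon at terminal nitrogen path is favoured over the substituted carbon at substituted nitrogen path, of the paths computed.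

What sets the two transition states apart? Take the progress of the two forming bonds and the way they share it. The two paths are about the same in the mean share of their change in bond order that the two forming bonds have made, the charge on N1 and the synchronicity, all at the transition state.

Where, then, do the two saddle points differ? Look at N9, the atom carrying the sulfonyl group, which forms its new bond to C2 on the one path and to C4 on the other. The charge on N9 at the transition state of the substituted carbon at terminal nitrogen path, -0.41 e, is more positive than that at the transition state of the substituted carbon at substituted nitrogen path, -0.44 e. The alkene carbons are the next atoms to read. On the substituted carbon at terminal nitrogen path, the calculation has a charge of -0.19 e on C2 at the transition state of the substituted carbon at terminal nitrogen path and a charge of -0.23 e on C4. Turning to the substituted carbon at substituted nitrogen path, the optimised structure has a charge of -0.14 e on C4 at the transition state of the substituted carbon at substituted nitrogen path and a charge of -0.25 e on C2.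

Now the products, the two rings we read at the start. The reaction energy in electronic energy between the separate, relaxed molecules of the two sides at ωB97M-V/def2-TZVP//B3LYP-D3(BJ)/def2-SVP in the gas phase on the substituted carbon at substituted nitrogen path, -28.0 kcal/mol, is lower than that on the substituted carbon at terminal nitrogen path, -25.2 kcal/mol.

One further pair of barriers goes on the board. The barrier in electronic energy above the separated molecules at B3LYP-D3(BJ)/def2-SVP in the gas phase on the substituted carbon at substituted nitrogen path, 8.4 kcal/mol, and that on the substituted carbon at terminal nitrogen path, 8.0 kcal/mol, are about the same.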